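`CO[C@@:2]12[CH:4]=[CH:1][C@@H:3]([O:10][C:9]1=O)[CH:6]=[C:5]2C>>CO[c:2]1[cH:4][cH:1][cH:3][cH:6][c:5]1C.O=[C:9]=[O:10]`

`C[C:5]1=[CH:6][C@H:3]2[O:10][C:9](=O)[C@:2]1(C(F)(F)F)[CH:4]=[CH:1]2>>O=[C:9]=[O:10].C[c:5]1[c:2](C(F)(F)F)[cH:4][cH:1][cH:3][cH:6]1`

The two reactions drawn here belong to one class: read from left to right, each is a retro-Diels-Alder loss of carbon dioxide from the bicyclic adduct of a 2-pyrone and an alkyne.

The two structures differ at C2 alone: the methoxy member carries a methoxy group there, the trifluoromethyl member a trifluoromethyl group. Every other atom is common to both. Each reactant is a bridged bicycle, a six-membered carbocycle with two carbon-carbon double bonds, spanned by a lactone bridge. The bridgehead atoms are C2 and C3, and the bridge runs from C2 through the carbonyl carbon C9 and the ring oxygen O10 to C3. The ring double bonds are C4-C1 and C5-C6, and C5 bears a methyl group. In both reactions two bonds break, C2-C9 and C3-O10, and no bond forms between atoms that were previously unconnected. The varied group sits directly on C2, an atom that loses a bond in this step, and C3, the other bridgehead, stands across the ring from it. C9 and O10 leave as carbon dioxide, in which O10-C9 rises to a double bond. The atoms C2, C4, C1, C3, C6 and C5 remain as a benzene ring, with the varied group on C2 and the methyl group on the neighbouring C5.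

Which barrier is the lower is said only for gaps over 1.0 kcal/mol; the geometries come from the gas phase for both media; a barrier means, for both members, the height above the reactant at its lowest located minimum; the barriers are given in electronic energy, all of them at B3LYP-D3(BJ)/def2-SVP.

In the gas phase one finds a barrier of 11.8 kcal/mol for the methoxy member and of 14.2 kcal/mol for the trifluoromethyl member: the methoxy member has the lower barrier, by 2.4 kcal/mol.

In a conductor-like polarizable continuum model of toluene the barrier is 11.2 kcal/mol for the methoxy member and 13.6 kcal/mol for the trifluoromethyl member, a gap of 2.4 kcal/mol with the methoxy member as the lower.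

The barriers move by -0.6 kcal/mol for the methoxy member and by -0.6 kcal/mol for the trifluoromethyl member between the gas phase and the conductor-like model of toluene; the gap, the trifluoromethyl member's barrier less the methoxy member's, stays at +2.4 kcal/mol: unchanged to the tenth.

Among 329 counted pairs that 247 reactions of the class form, a single barrier moves by a median of 0.5 kcal/mol, the gap of a pair by a median of 0.2 kcal/mol, signs left aside; eight of ten gaps stay within 0.4 kcal/mol; of the 129 pairs with a called gap in the gas phase the order is the same in the conductor-like model of toluene for 115, the other way round for none and too close to call for 14; the class's count takes in this pair too.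

When a further pair of the class is taken up, the gap in the conductor-like model of toluene is estimated as the gap in the gas phase, plus or minus 0.4 kcal/mol in eight cases of ten; a barrier by itself moves by 0.5 kcal/mol in the median, at least twice as far as a gap (0.2 kcal/mol); these numbers are on the change of medium alone, not on how true the continuum model is.

For this pair the gap's move is 0.0 kcal/mol: within the 0.4 kcal/mol that covers eight cases of ten; the methoxy member has the lower barrier in the gas phase and in the conductor-like model of toluene alike: the order holds.

How often such an estimate holds was counted on some computed cases of the class; for further cases it may hold less often.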